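How high is the barrier for this step? We start with the drawing on the board: `[Pd:5]<-1([c:2]2cc(ccc2)C(C)(Oc2cccc3nc(nc(N)c23)N)C)(<-[C:3]2N(C)C(=C(N2C)C)C)(<-[CH2:6]=[CH2:4]1)[Br:1]>>[Pd:5]<-1<-2([Br:1])(<-[C:3]3N(C)C(=C(C)N3C)C)[CH2:4][CH2:6][c:2]13cc(C(C)(Oc1cccc4nc(N)nc(c41)N)C)cc[cH]32`. We read Pd5 first: it carries an aryl ring through C2 and an ethene unit through C4 and C6. That ring bears, at a meta position, a carbon with two methyl groups and an oxygen, and the oxygen leads on to a quinazoline with two amino groups. The quinazoline and its ether link stay the same across the step, and our attention goes to the metal. Structures and energies are those of a neural network potential named OrbMol v2. We now finish the inventory around the metal. In the starting complex Pd5 bears a tetramethyl imidazolylidene carbene and bromide. As drawn, the step is an insertion of an alkene into a bond between palladium and an aryl carbon. As drawn, C2-C6 forms, Pd5-C6 breaks, C4-C6 drops from a double to a single bond and Pd5-C2 loosens. At the end C4 is bonded to Pd5 and C6 to C4, a chain that ties the metal to the aryl ring.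

The drawing leaves us some questions. Which ligands stand opposite each other on Pd5? Does the alkene have to turn before it can insert? Where does the aryl ring go once the new bond is made? On Pd5, C2 lies opposite Br1 at the start and C4 opposite C3 at the end, and no rearranged form was examined. The alkene starts in the plane of the other ligands, so no turn from an upright form is in the barrier. The ring that moved stays on Pd5 at the end, side-on through C2 and its neighbour.

Now we walk through the shape, point by point. How far along is the new bond? At the saddle point C2-C6 measures 1.94 Å; it is 2.75 Å before the step and 1.52 Å after the step. At the saddle point C4-C6 measures 1.43 Å; it is 1.35 Å before the step and 1.53 Å after the step. What happens to the hold of the metal on the carbons that move? Before the step Pd5-C2 is 2.03 Å, at the saddle point 2.12 Å. At the transition state Pd5-C6 comes to 2.32 Å; it is 2.30 Å before the step and 2.68 Å after the step. Pd5-C4 passes from 2.07 Å at the transition state to 2.03 Å after the step. What do the carbene and the bromide do meanwhile? Pd5-C3 moves from 1.99 Å through 2.06 Å in the transition structure to 2.11 Å. At the saddle point Pd5-Br1 is 2.46 Å; it is 2.53 Å before the step and 2.44 Å after the step. And what happens at the metal between the aryl carbon and the alkene carbon? The angle C2-Pd5-C4 is 113° before the step and 89° in the transition structure.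

OrbMol v2 aims to copy ωB97M-V/def2-TZVPD; a small network trained at that level on like steps corrected its electronic energies. Now we return to our opening question, the height of the barrier. Values are gas-phase electronic energy, measured from the starting form. We arrive at a saddle point 17.9 kcal/mol above the start. The path was traced from one initial conformer. The second minimum sits 4.0 kcal/mol below the first. That leaves a barrier that comes to 21.9 kcal/mol for the way back.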